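We begin at the reactant end of the path, with the two molecules as they are drawn: `[CH:4]#[N+:6][CH2-:1].CC(C)O[CH:9]=[C:3](C)C>>CC(C)O[C@H:9]1[CH2:1][N:6]=[CH:4][C:3]1(C)C`. Take the left partner by itself, `[CH:4]#[N+:6][CH2-:1]`. Three heavy atoms make a chain here: C4 carries one hydrogen and a triple bond to N6, N6 carries the formal positive charge, and C1, a methylene end joined to N6, carries the formal negative charge. The other partner is `C[C:3](C)=[CH:9]OC(C)C`. Its double bond joins C9 and C3. C9 holds one hydrogen and the isopropoxy group through its oxygen, and C3 holds two methyl groups.

Reading across the arrow, we see two bonds form, C4-C3 and C1-C9. Each carbon end of the left partner meets one carbon of the double bond: C4 goes to C3, and C1 goes to C9. C3-C9 drops to a single bond, and C4-N6 drops to a double bond. The molecule on the right, `CC(C)O[C@H:9]1[CH2:1][N:6]=[CH:4][C:3]1(C)C`, holds a five-membered ring with one nitrogen in it. On that ring, C9 keeps the isopropoxy group, C3 keeps both methyl groups, and C1 is a methylene between C9 and N6.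

The step drawn here, read from left to right, is a 1,3-dipolar cycloaddition of a nitrile ylide to an alkene.

Now we want numbers on the board. What follows is electronic energy at B3LYP-D3(BJ)/def2-SVP in the gas phase, with each barrier counted from the complex of the two partners, wherever nothing else is named. Alongside that, bond orders are Wiberg bond orders in the IAO basis.

We keep our eyes on C4 and C3, and on C1 and C9. 3% of the way along the stretch of the path in which the bonds change, the electronic energy at B3LYP-D3(BJ)/def2-SVP in the gas phase lies 11.0 kcal/mol above the complex of the two partners; C4-C3 measures 2.63 Å (bond order 0.06), C1-C9 measures 2.75 Å (0.06).

Where does the transition state lie? 30% of the stretch of the path in which the bonds change lies before the transition state.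

How high is the climb to it? The calculation arrives at a barrier that comes to 16.7 kcal/mol in electronic energy above the complex of the two partners at B3LYP-D3(BJ)/def2-SVP in the gas phase. Beside it we write a barrier that comes to 17.9 kcal/mol in electronic energy above the complex of the two partners at ωB97M-V/def2-TZVP//B3LYP-D3(BJ)/def2-SVP in the gas phase.

How far have the two forming bonds come there? Early or late is judged here by the bond orders: on average the two forming bonds have come 26% of their way at the transition state (early under 40%, late over 60%), which makes it early; the place on the way, in per cent of the stretch, is a second measure. Along the path the bonds change in one stage.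

Back on the board, we take up C4-C3 and C1-C9 again. 30% of the way along the stretch of the path in which the bonds change, the electronic energy at B3LYP-D3(BJ)/def2-SVP in the gas phase lies 16.7 kcal/mol above the complex of the two partners; C4-C3 measures 2.33 Å (bond order 0.26), C1-C9 measures 2.50 Å (0.25).

At 30% of that stretch the path is not yet at its end: the energy there lies 75.1 kcal/mol above the minimum at the product end of the path. For the step as drawn, we have a reaction energy of -58.4 kcal/mol in electronic energy between the minima at the two ends of the path at B3LYP-D3(BJ)/def2-SVP in the gas phase. This step's reaction energy is better taken from ωB97M-V/def2-TZVP, which on the same geometries gives -67.9 kcal/mol.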